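Problem as set. The lactam `C=C=CC1CNC1=O` rearranges to `C=C1C=CCNC1=O`, written with labels as `C=[C:2]=[CH:5][CH:6]1CN[C:3]1=O>>C=[C:2]1[C:3](=O)NC[CH:6]=[CH:5]1`. How high is the barrier, and what is the reaction energy? On the convention: the level is B3LYP-D3/TZVP in the gas phase and the energies are given in electronic energy, unless something else is named; a barrier is counted from the reactant as the data set optimised it on its own. The energies are the RGD1 data set's own, at B3LYP-D3/TZVP; the set assigned the saddle point to this reaction with a trained classifier and reports no path followed from it at a DFT level; bond orders and charges are ours, at B3LYP-D3(BJ)/def2-SVP on the data set's geometries.

Solution. I read the drawn structures before anything else. The reactant has a four-membered ring made of C6, a methylene carbon, the nitrogen and the carbonyl carbon C3. C6 carries a side chain of three cumulated carbons: C5 is attached to C6, C2 is the middle carbon, and a terminal methylene group sits beyond C2. The product has a six-membered ring that holds C2, C3, the nitrogen, the methylene carbon, C6 and C5, and the terminal methylene group remains outside the ring on C2.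

Which bonds change? C3-C2 forms. C3-C6 breaks. C5-C6 rises to a double bond, and C2-C5 drops to a single bond. The reacting atoms C3, C6, C5 and C2 make up a ring of four atoms at the saddle point, so the carbonyl carbon changes its partner from one end of a three-carbon unit to the other.

What would one say from the structures alone? The forecaster pictured C3 partly bonded to both C6 and C2 at the saddle point. It reasoned that the breaking bond would be stretched beyond a normal single bond while the forming bond would be only weakly made, and it expected the breaking one to be the slightly shorter of the two. For the energy, the forecaster argued that a thermal shift of this type should carry an electronic penalty. It thought that the opening of the small ring would push against that penalty, and that the carbonyl group and the neighbouring nitrogen could stabilise charge at C3. The forecaster concluded that the penalty and the ring opening should partly offset each other in the barrier.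

Now the geometry. The saddle point of the calculation shows 2.24 Å for C3-C2 and 2.30 Å for C3-C6 at the transition state. On the forming bond: the forecast of 2.25 Å for C3-C2 came out 0.01 Å too long, which counts as a hit. On the breaking bond: the forecast of 2.10 Å for C3-C6 came out 0.20 Å too short.

Next question: how much bonding is there at each contact? A note on definitions: the bond orders are of Wiberg's kind, in the IAO basis and the charges are IAO charges, at B3LYP-D3(BJ)/def2-SVP on the data set's geometries. The calculation gives C3-C2 with a bond order of 0.31 at the transition state and C3-C6 with a bond order of 0.34. For the three-carbon unit it gives C5-C6 with a bond order of 1.31 and C2-C5 with a bond order of 1.63. As shares of the change: C3-C2 has made 32% of its change in bond order, and C3-C6 has made 62% of its change in bond order. Averaged, the two forming and breaking bonds have made 47% of their change in bond order on average, and the transition state is central.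

Does charge build up on the migrating carbon? The calculation puts C3 with a charge of 0.37 e at the transition state, next to C6 with a charge of -0.19 e and C2 with a charge of 0.00 e.

Now the height. The calculation gives a barrier of 58.7 kcal/mol in electronic energy at B3LYP-D3/TZVP in the gas phase (above the reactant as the data set optimised it on its own). On the barrier: the blind forecast of 33.0 kcal/mol for the barrier in electronic energy at B3LYP-D3/TZVP in the gas phase (above the reactant as the data set optimised it on its own) came out 25.7 kcal/mol too low.

For the two sides, the calculation gives a reaction energy in electronic energy at B3LYP-D3/TZVP in the gas phase (between the molecules of the two sides, each as the data set optimised it on its own) that comes to -37.0 kcal/mol. The way back has a reverse barrier of 95.7 kcal/mol in electronic energy at B3LYP-D3/TZVP in the gas phase (above the product as the data set optimised it on its own).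

Answer: a barrier of 58.7 kcal/mol in electronic energy at B3LYP-D3/TZVP in the gas phase (above the reactant as the data set optimised it on its own); a reaction energy of -37.0 kcal/mol in electronic energy at B3LYP-D3/TZVP in the gas phase (between the molecules of the two sides, each as the data set optimised it on its own).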